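Note to self: start at the reacting atoms, as drawn. In `C=C/[CH:6]=[N+:7](/C)[O-:1]`, C6 bears a vinyl group and one hydrogen and is double-bonded to N7; N7 bears a methyl group and O1, with the positive formal charge on N7 and the negative one on O1. In `C/[CH:4]=[N:5]/C`, C4 bears a methyl group and one hydrogen and is double-bonded to N5, which bears a methyl group of its own. The whole step: `C=C/[CH:6]=[N+:7](/C)[O-:1].C/[CH:4]=[N:5]/C>>C=C[C@H:6]1[N:7](C)[O:1][N:5](C)[C@@H:4]1C`. The step drawn here, read from left to right, is a 1,3-dipolar cycloaddition of a nitrone to an imine. This way round is one of two ways in which these two partners could add; calculation alone does not settle which way such partners take in an experiment.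

The product side is a single neutral molecule, `C=C[C@H:6]1[N:7](C)[O:1][N:5](C)[C@@H:4]1C`, a ring of five atoms running C6, N7, O1, N5, C4 and back to C6. Every atom of both reactants ends up in it, and no small molecule is split off. C6-C4 forms as a new bond between the two carbons. O1-N5 forms as a new bond between the nitrone oxygen and the imine nitrogen. C6-N7 drops to a single bond. C4-N5 drops to a single bond. The formal charges on N7 and O1 are gone. O1 now stands between two nitrogens, and C6 and C4 are both stereocentres in the product as drawn.

One set of geometries, optimised at B3LYP-D3(BJ)/def2-SVP, serves both levels; by reaction energy is meant the difference between the separate, relaxed molecules of the two sides; electronic energies in the gas phase are used throughout. At B3LYP/def2-SVP this step's reaction energy is 17.4 kcal/mol; at B3LYP-D3(BJ)/def2-SVP it is 9.9 kcal/mol; that is a shift of -7.5 kcal/mol. For this class (73 counted steps), the shift has a median of -7.5 kcal/mol, eight of ten from -8.5 kcal/mol to -6.2 kcal/mol; not among those counted, this step lies inside that span. For a further step in this class, take 7.5 kcal/mol off the value at B3LYP/def2-SVP, and the result estimates its reaction energy at B3LYP-D3(BJ)/def2-SVP, give or take 1.3 kcal/mol, as far as that span reaches from the median; it is the shift's spread that the margin measures: how near either level comes to the true value is another matter. On this step 17.4 kcal/mol less 7.5 kcal/mol gives 9.9 kcal/mol, which is the value computed at B3LYP-D3(BJ)/def2-SVP to the tenth.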